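`CCOC(=O)C[C:6]#[CH:7].C[S:2][OH:1]>>CCOC(=O)C/[CH:6]=[CH:7]/[S@:2](C)=[O:1]`

`CC(C)(C)OC[C:6]#[CH:7].C[S:2][OH:1]>>CC(C)(C)OC/[CH:6]=[CH:7]/[S@:2](C)=[O:1]`

Read from left to right, both reactions drawn here are of one class: each is a syn addition of a sulfenic acid to an alkyne over five centres, giving the vinyl sulfoxide.

The single change between the two structures is one group on the alkyne: an ethoxycarbonyl group in the ethoxycarbonyl member, a tert-butoxy group in the tert-butoxy member. In the ethoxycarbonyl member the alkyne is an ethyl ester, joined through its carbonyl carbon to a methylene carbon. In the tert-butoxy member it is an ether, joined through its oxygen to a methylene carbon. In both members that methylene carbon is bonded to C6, and the changed group sits on it, one atom away from a reacting atom. The methylene carbon itself neither makes nor breaks a bond. The alkyne is terminal: C7 carries a hydrogen, and C6 carries the methylene carbon. The other molecule is the same in both members, a sulfenic acid with a methyl group on S2, S2 bonded to O1, and O1 bonded to H1. In both reactions C6-H1 forms, C7-S2 forms and O1-H1 breaks. The C6-C7 bond is drawn triple in the alkyne and double in the product. Each product is a vinyl sulfoxide, with S2 on C7, still bearing its methyl group and now drawn doubly bonded to O1, and with the former H1 on C6.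

Either member's barrier starts from the separated molecules; all barriers here come from one level, B3LYP-D3(BJ)/def2-SVP, in the gas phase; no lower barrier is named where the two lie within 1.0 kcal/mol; one set of geometries, from B3LYP-D3(BJ)/def2-SVP, serves both kinds of energy, and the harmonic frequencies come from there too; 298.15 K and 1 atm, ideal gas, are the conditions of the free energies; from two separated molecules a barrier in free energy also counts the free motion that is lost when the two move as one at the saddle point, which the electronic energy leaves out.

For the ethoxycarbonyl member the barrier in electronic energy is 8.2 kcal/mol, for the tert-butoxy member it is 6.3 kcal/mol; the gap is 1.9 kcal/mol, and the lower barrier is the tert-butoxy member's.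

In free energy the calculation gives 19.4 kcal/mol for the ethoxycarbonyl member and 17.9 kcal/mol for the tert-butoxy member, a gap of 1.5 kcal/mol with the tert-butoxy member as the lower.

The change from electronic energy to free energy moves the ethoxycarbonyl member's barrier by +11.2 kcal/mol and the tert-butoxy member's by +11.6 kcal/mol; taken as the tert-butoxy member's barrier less the ethoxycarbonyl member's, the gap is -1.9 kcal/mol in electronic energy and -1.5 kcal/mol in free energy, a move of 0.4 kcal/mol.

For the 212 pairs counted in this class, which 169 reactions make up, by size, the median move is 10.8 kcal/mol for a barrier and 0.3 kcal/mol for a gap, and eight gaps of ten move by 0.7 kcal/mol or less; of the 99 pairs whose gap is called in electronic energy, the order is kept in free energy by 86, turned round by none and too close to call for 13; this pair is among those counted.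

Should a further pair of this class come up, the gap in electronic energy carries over to free energy as it is, within 0.7 kcal/mol in eight cases of ten; against a gap's 0.3 kcal/mol, a barrier's own median move is 10.8 kcal/mol: twice as much or more; how true the harmonic treatment is lies outside these numbers.

With 0.4 kcal/mol, the move of this pair's gap lies within the 0.7 kcal/mol that eight of ten keep; and the order stands: the lower barrier is the tert-butoxy member's in electronic energy and in free energy.

How often such an estimate holds was counted on some computed cases of the class; for further cases it may hold less often.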